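Notes to self on this step: `O=c1o[cH:9][c:2](-c2ccccc2)[cH:8][cH:4]1.CO[C:3]#[CH:1]>>CO[C:3]1=[CH:1][C@H:9]2OC(=O)[C@@H:4]1[CH:8]=[C:2]2c1ccccc1`.

Read the drawing first. In the ring, C4 sits next to the carbonyl carbon and C9 sits next to the ring oxygen. C2 lies between C9 and C8 and carries the phenyl group. C4, C8 and C9 each carry one hydrogen. On the alkyne, C3 bears the methoxy group and C1 is the terminal carbon with its hydrogen. Two bonds form, C4-C3 and C9-C1. In the product as drawn, the ring oxygen and the carbonyl carbon bridge C9 and C4, C8-C2 gains double-bond character, C4-C8 and C2-C9 become single bonds, C1-C3 drops from a triple to a double bond, and the methoxy group stays on C3.

As drawn, from left to right, this step is a Diels-Alder reaction of a 2-pyrone with an alkyne.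

From the structures alone, the forecaster reasoned that the pyrone would be an electron-poor partner because its ring carbons were conjugated to the carbonyl. It argued that the oxygen lone pair of the methoxy group would push density onto C1. The forecaster judged C9 to be the most electrophilic ring carbon and C1 the most nucleophilic alkyne carbon. So C9-C1 should change before C4-C3. Both bonds should still change in one event over one saddle point, with no intermediate that holds just one new bond. The forecaster reasoned that the pyrone would have to give up its ring stabilisation and that the alkyne would have to bend. It expected the match of the two partners to lower that cost somewhat. The forecaster pictured the transition state around the middle of the path.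

Now the calculation. Barriers are counted from the complex of the two partners; unless something else is named they are given in electronic energy, in the gas phase, at B3LYP-D3(BJ)/def2-SVP. Charges are IAO charges and bond orders are Wiberg bond orders in the IAO basis.

Two bonds to watch, C4-C3 and C9-C1: at 24% of the stretch of the path in which the bonds change the electronic energy at B3LYP-D3(BJ)/def2-SVP in the gas phase is 23.2 kcal/mol above the complex of the two partners, with C4-C3 at 2.48 Å (bond order 0.13), C9-C1 at 2.30 Å (0.20).

Where does the transition state lie? The transition state comes at 36% of the stretch of the path in which the bonds change. On its position, the blind forecast that the transition state would be central does not hold: judged by how far the bond changes have come at the transition state, 30% on average (under 40% early, over 60% late), the transition state is early; the per cent of the stretch says where it lies on the way, which is another measure.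

How high is it? The calculation gives a barrier of 27.1 kcal/mol in electronic energy above the complex of the two partners at ωB97M-V/def2-TZVP//B3LYP-D3(BJ)/def2-SVP in the gas phase. Next to it stands a barrier of 25.1 kcal/mol in electronic energy above the complex of the two partners at B3LYP-D3(BJ)/def2-SVP in the gas phase. The blind forecast of 22.0 kcal/mol for the barrier in electronic energy above the complex of the two partners at B3LYP-D3(BJ)/def2-SVP in the gas phase came out 3.1 kcal/mol too low.

The same pair, C4-C3 and C9-C1, once more: at 48% of the stretch of the path in which the bonds change the electronic energy at B3LYP-D3(BJ)/def2-SVP in the gas phase is 22.0 kcal/mol above the complex of the two partners, with C4-C3 at 2.24 Å (bond order 0.40), C9-C1 at 2.01 Å (0.56).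

At 48% of that stretch the path is not yet at its end: the energy there lies 63.6 kcal/mol above the minimum at the product end of the path. The step has a -41.6 kcal/mol reaction energy in electronic energy between the minima at the two ends of the path at B3LYP-D3(BJ)/def2-SVP in the gas phase. The blind forecast that the path would run in one stage holds: the path has a single stage. As for the sequence, the forecast that C9-C1 would change before C4-C3 along the path has the numbers leaning in its favour: they put C9-C1 ahead, though not by enough on every measure for a firm call.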